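Trust the drawing and nothing beyond it. At the reactant end of the path two separate molecules stand on the left of the arrow, with no bond yet between them, and the product stands on the right: `Cl[C:5]#[N+:7][N-:8]c1ccccc1.C[Se][CH:3]=[CH2:4]>>C[Se][C@H:3]1[N:8](c2ccccc2)[N:7]=[C:5](Cl)[CH2:4]1`. As drawn, from left to right, this step is a 1,3-dipolar cycloaddition of a nitrile imine to an alkene.

Read the left side atom by atom. C5 carries the chlorine and is bonded to N7; N7 is bonded to N8; N8 carries the phenyl ring. In the other molecule, C3 carries the selenium with its methyl group and is double-bonded to C4, a methylene end. The product holds a new five-membered ring. Comparing the two sides, C5-C4 forms and N8-C3 forms, so two new bonds tie the molecules to each other, and C4-C3 drops to a single bond while C5-N7 drops from a triple to a double bond. In the ring, C3 keeps the selenium, N8 keeps the phenyl ring and C5 keeps the chlorine.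

Those are the drawn facts. Whatever comes next is only as good as its terms. Unless something else is named, an energy here is an electronic energy at B3LYP-D3(BJ)/def2-SVP in the gas phase, and a barrier is counted from the complex of the two partners. Bond orders are Wiberg bond orders in the IAO basis and charges are IAO charges.

Where does the transition state lie? The transition state comes at 25% of the stretch of the path in which the bonds change. And how should that position be judged? Judged by how far the bond changes have come at the transition state, 16% on average (under 40% early, over 60% late), the transition state is early; the per cent of the stretch says where it lies on the way, which is another measure.

Look at C5 and C4, then at N8 and C3: what separates each pair, and at what energy? At 25% of the stretch of the path in which the bonds change the electronic energy at B3LYP-D3(BJ)/def2-SVP in the gas phase is 4.7 kcal/mol above the complex of the two partners, with C5-C4 at 2.37 Å (bond order 0.21), N8-C3 at 2.73 Å (0.11).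

How high is the barrier? The calculation gives a barrier of 4.7 kcal/mol in electronic energy above the complex of the two partners at B3LYP-D3(BJ)/def2-SVP in the gas phase. Beside it stands a barrier of 7.9 kcal/mol in electronic energy above the complex of the two partners at ωB97M-V/def2-TZVP//B3LYP-D3(BJ)/def2-SVP in the gas phase. The path runs in two stages through a single transition state, with no minimum between them.

Do C5-C4 and N8-C3 change together or one after the other? Along the path N8-C3 lags behind C5-C4. A claim like that needs a figure for each bond: at what point of the stretch does each one reach the middle of its change? C5-C4 reaches half of its change at 42% of the stretch of the path in which the bonds change, and N8-C3 reaches half of its change at 68% of that stretch.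

One more check on N8 and C3, with C5 and C4 beside them: what do these pairs show further along? At 76% of the stretch of the path in which the bonds change the electronic energy at B3LYP-D3(BJ)/def2-SVP in the gas phase is 28.1 kcal/mol below the complex of the two partners, with C5-C4 at 1.57 Å (bond order 0.95), N8-C3 at 2.09 Å (0.59). At 76% of that stretch the path is not yet at its end: the energy there lies 36.9 kcal/mol above the minimum at the product end of the path. The calculation finds a reaction energy in electronic energy between the minima at the two ends of the path at B3LYP-D3(BJ)/def2-SVP in the gas phase that comes to -65.0 kcal/mol.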